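On the left of `CC(C)(C)/[CH:8]=[CH:2]/C(=[OH+])/[CH:6]=[CH:4]/Cl>>CC(C)(C)[C@@H:8]1[CH+:2]C(O)=[CH:6][C@H:4]1Cl`, C8 carries a tert-butyl group and one hydrogen, and C4 carries a chlorine atom and one hydrogen. C2 and C6 each carry one hydrogen, and each is bonded to the same unlabelled carbon, which bears the oxygen. As drawn, from left to right, this step is a Nazarov cyclisation. The reactant `CC(C)(C)/[CH:8]=[CH:2]/C(=[OH+])/[CH:6]=[CH:4]/Cl` is an open-chain cation, and its positive formal charge stands on the protonated carbonyl oxygen. The chain runs from C8 through C2, the oxygen-bearing carbon and C6 to C4, which makes five carbons in a row. The carbon-oxygen double bond stands at the middle of this row, with a carbon-carbon double bond on either side of it, C8-C2 on one side and C6-C4 on the other. Both of these double bonds are drawn trans. C8 and C4, the two ends of the row, share no bond in the reactant. In this step C8-C4 forms. C8-C2 drops to a single bond, and C6-C4 drops to a single bond. The product `CC(C)(C)[C@@H:8]1[CH+:2]C(O)=[CH:6][C@H:4]1Cl` is a five-membered carbocycle, closed by the new bond. C8 and C4 are ring neighbours and stereocentres, drawn with defined configuration, and they keep the tert-butyl group and the chlorine atom. The positive formal charge now stands on C2. The oxygen is a hydroxyl group on its ring carbon, and that carbon has a new double bond to C6. Counted from the reactant at its lowest located minimum; in this class one molecule passes through the saddle point; all at B3LYP-D3(BJ)/def2-SVP in the gas phase, the geometries and harmonic frequencies too. Added here is the change in zero-point energy, the energy that a molecule's vibrations keep even at absolute zero. In electronic energy 25.3 kcal/mol, with zero-point energy 24.5 kcal/mol: this reaction's correction comes to -0.8 kcal/mol. Four in five of 133 counted reactions of the class show a correction from -1.0 kcal/mol to -0.5 kcal/mol, median -0.8 kcal/mol. Among these reactions a correction of -0.8 kcal/mol brought the electronic barrier to the one with zero-point energy, within a margin of 0.3 kcal/mol, in at least four cases in five. Here: 25.3 kcal/mol less 0.8 kcal/mol leaves 24.5 kcal/mol, against 24.5 kcal/mol computed: 0.0 kcal/mol apart, inside the margin.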